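`CCC(=O)[C:1]1=[C:8](C(F)(F)F)[N:5](C)[C:9](=[O:4])[C:6]1=O>>CCC(=O)[C:1](/[C:8](C(F)(F)F)=[N:5]/C)=[C:6]=O.[C-:9]#[O+:4]`

`CC(=O)N(C)[C:1]1=[C:8](C(F)(F)F)[N:5](C)[C:9](=[O:4])[C:6]1=O>>CC(=O)N(C)[C:1](/[C:8](C(F)(F)F)=[N:5]/C)=[C:6]=O.[C-:9]#[O+:4]`

As drawn, from left to right, either reaction is a loss of carbon monoxide from a pyrrole-2,3-dione to an imidoylketene.

The propanoyl member and the acetyl(methyl)amino member share one five-membered ring. Its atoms run from C1 to C8, N5, C9 and C6, and C6 closes back onto C1. C1 and C8 are joined by a double bond. C8 carries a trifluoromethyl group, and N5 carries a methyl group. C9 is a carbonyl carbon with O4 as its oxygen, and C6 is a second carbonyl carbon, bonded directly to C9.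

The same two bonds break in both reactions: N5-C9 and C9-C6. No new bond between separate atoms forms. C9 leaves the ring with O4 as carbon monoxide, C9-O4 rises to a triple bond, and the ring opens to a chain. In that chain, N5-C8 rises to a double bond and gives an imine whose nitrogen keeps its methyl group. C6-C1 rises to a double bond and gives the ketene, with C6 still bonded to its oxygen. C1-C8 drops to a single bond.

The one group that is changed stands on C1. In the propanoyl member, C1 bears a propanoyl group, attached through its carbonyl carbon. In the acetyl(methyl)amino member, C1 bears a nitrogen that carries a methyl group and an acetyl group. C1 is in neither broken bond, and it stands next to C6, which loses its bond to C9. Each reaction gives carbon monoxide and an open-chain imidoylketene that keeps the group on C1.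

Gaps of 1.0 kcal/mol or less are left uncalled; the zero of both barriers is the reactant at its lowest located minimum; electronic energy and the gas phase apply to every barrier here; one set of geometries, from B3LYP-D3(BJ)/def2-SVP, serves both levels. At B3LYP-D3(BJ)/def2-SVP the barrier is 43.9 kcal/mol for the propanoyl member and 49.8 kcal/mol for the acetyl(methyl)amino member: the propanoyl member has the lower barrier, by 5.9 kcal/mol. At B3LYP-D3(BJ)/def2-TZVP the calculation gives 38.4 kcal/mol for the propanoyl member and 44.4 kcal/mol for the acetyl(methyl)amino member; the gap is 6.0 kcal/mol, and the lower barrier is the propanoyl member's. The change from B3LYP-D3(BJ)/def2-SVP to B3LYP-D3(BJ)/def2-TZVP moves the propanoyl member's barrier by -5.5 kcal/mol and the acetyl(methyl)amino member's by -5.4 kcal/mol; the gap between the two, counted as the acetyl(methyl)amino member's barrier less the propanoyl member's, changes from +5.9 kcal/mol to +6.0 kcal/mol, by 0.1 kcal/mol. Over 202 counted pairs, made of 139 reactions of this class, the same change of level moves a barrier by 5.1 kcal/mol in the median and a pair's gap by 0.3 kcal/mol, sizes without sign; eight of ten gaps move by 0.5 kcal/mol or less; of the 139 pairs whose gap is called at B3LYP-D3(BJ)/def2-SVP, the order at B3LYP-D3(BJ)/def2-TZVP is the same in 126, the reverse in none and too close to call in 13; this pair is among those counted. As for a further pair of this class, take the gap at B3LYP-D3(BJ)/def2-SVP as the estimate of the gap at B3LYP-D3(BJ)/def2-TZVP, usually to within 0.5 kcal/mol; a single barrier is another matter: its median move, 5.1 kcal/mol, is at least twice the gap's, 0.3 kcal/mol; what is counted is what the change of level does to a pair's gap, not the error of either level. This pair's own move of the gap, 0.1 kcal/mol, lies within the 0.5 kcal/mol that covers eight cases of ten; and the order stands: the lower barrier is the propanoyl member's at B3LYP-D3(BJ)/def2-SVP and at B3LYP-D3(BJ)/def2-TZVP.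

How often such an estimate holds was counted on some computed cases of the class; for further cases it may hold less often.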